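Read as drawn, the reaction is `CC/[CH:3]=[CH:4]\[CH2:2][B:8](C)C>>CC[C@@H:3]([CH:4]=[CH2:2])[B:8](C)C`. On the left, B8 carries two methyl groups and its third bond goes to the methylene carbon C2. C2 is joined to C4, a carbon with one hydrogen, and C4 is doubly bonded to C3, which bears one hydrogen and an ethyl group. The double bond is drawn cis: the ethyl group on C3 and the methylene carbon C2 on C4 stand on the same side of it. On the right, B8 keeps its two methyl groups, and its third bond goes to C3. C3 now bears boron, the ethyl group, one hydrogen and C4. These are four different groups, so C3 is a stereocentre, and the product is drawn as a single configuration. C4 carries one hydrogen and is doubly bonded to C2, which has become a terminal methylene group. As drawn, from left to right, this step is a 1,3-borotropic shift of an allylboron compound.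

The account of the step can be taken straight from these two structures. B8-C3 forms and B8-C2 breaks in the same step. C2-C4 rises to a double bond, and C4-C3 drops to a single bond. The two sides are isomers: every atom on the left appears on the right, and the two methyl groups on boron and the ethyl group are drawn unchanged. The three carbons C2, C4 and C3 form the chain across which the boron moves. It starts on the end that bears two hydrogens and no carbon substituent, and it arrives at the end that bears the ethyl group. The middle carbon C4 keeps its one hydrogen and its two carbon neighbours on both sides, and it is bonded to boron in neither drawn structure. The reacting boron is bonded to three carbons on both sides: the two methyl carbons and one end of the chain, C2 on the left and C3 on the right.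

A bond's progress is the share made of its change in Wiberg bond order from end to end of the path; the energies, electronic, in the gas phase, at B3LYP-D3(BJ)/def2-SVP, count from the minimum at the reactant end of the path. The step has a barrier of 16.9 kcal/mol and a reaction energy of +3.0 kcal/mol. At the saddle point B8-C3 measures 1.83 Å (bond order 0.59) and B8-C2 measures 1.84 Å (bond order 0.58). There the two forming and breaking bonds have come 52% of their way on the mean; in its class, 135 steps computed alike, the median is 54% and eight of ten lie between 49% and 59%: this step lies inside that span. Of these steps the half with a reaction energy of +4.5 kcal/mol or under has its saddle points at a median of 52%, the other half at 54%: 2 points apart, the less uphill half the less far along, but step by step the tie is weak (a correlation of +0.49 between reaction energy and progress; under +0.50): in this class the two halves do not part clearly; this step is of the less uphill half. Beside two other classes computed alike, from the most downhill on, each with its median reaction energy and the median of how far the bonds have come at its saddle points: 229 steps of the kind a 1,3-dipolar cycloaddition of a nitrone to an alkyne: -43.2 kcal/mol, 31%; 1,479 steps of the kind a 1,3-dipolar cycloaddition of a nitrile oxide to an alkene: -34.6 kcal/mol, 26%; this step's own class, 135 steps: +4.5 kcal/mol, 54%. Eight of ten or more of the steps of this step's class keep within 5 points of its median; allow for as much on a next step of the class. At the more reliable ωB97M-V/def2-TZVP the median reaction energy for the 1,3-dipolar cycloaddition of a nitrile oxide to an alkene would be about -45 kcal/mol in place of -34.6 kcal/mol.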